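`C[Si](C)(C)C/[CH:4]=[CH:8]/[CH2:7][N:3]=[N+:6]=[N-:5]`

How can N5-C4 form and N3-C7 break in `C[Si](C)(C)C/[CH:4]=[CH:8]/[CH2:7][N:3]=[N+:6]=[N-:5]>>C[Si](C)(C)C[C@@H:4]([CH:8]=[CH2:7])[N:5]=[N+:6]=[N-:3]`?

As drawn, from left to right, this step is a [3,3]-sigmatropic shift of an allylic azide (Winstein rearrangement).

Start with the reactant and read along its chain. A trimethylsilyl group stands on a methylene carbon, and that methylene carbon is bonded to C4. C4 and C8 are the two carbons of a trans double bond, each bearing one hydrogen. C8 is bonded to C7, a methylene carbon, and C7 carries the azide through N3. The azide is the chain N3, N6, N5, drawn with the formal positive charge on N6 and the formal negative charge on N5, the free end. In the product the two end nitrogens have exchanged roles: N5 is bonded to carbon, now C4, and N3 is the free end with the formal negative charge. C8-C4 drops to a single bond, and C7-C8 rises to a double bond. C7 is the terminal methylene of a vinyl group on C4. C4 bears four different partners: hydrogen, the trimethylsilylmethyl group, the vinyl group and the azide, and the product is drawn with a defined configuration at this centre.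

Barriers are told in electronic energy, at B3LYP-D3(BJ)/def2-SVP; barriers are heights above the reactant at its lowest located minimum; nothing was optimised in a solvent model: the gas-phase geometries are kept, and the energy in such a model is computed on them as they are. This step's barrier stands at 24.5 kcal/mol in the gas phase and at 22.9 kcal/mol in a conductor-like polarizable continuum model of toluene; that makes a shift of -1.6 kcal/mol. With 140 steps of this class counted, the barrier shifts by a median of -0.9 kcal/mol, in eight of ten steps by -1.4 kcal/mol to -0.4 kcal/mol; this step, itself counted, lies below that span. Where a further step of this class comes in, the estimate of the barrier in the conductor-like model of toluene is the value in the gas phase less 0.9 kcal/mol, in most cases within 0.5 kcal/mol (so far does the span reach from its median); the margin takes up the spread of the shift: how near a continuum model comes to a real solvent is another matter; more than half of the median shift is margin here (0.5 kcal/mol of 0.9 kcal/mol): the direction carries to a further step, the size much less so. Carried out on this step, the rule gives 24.5 kcal/mol less 0.9 kcal/mol, that is 23.6 kcal/mol; the calculation in the conductor-like model of toluene gives 22.9 kcal/mol, and that leaves 0.7 kcal/mol, outside the margin; the barrier in the gas phase, left as it is, lies 1.6 kcal/mol from the value computed in the conductor-like model of toluene.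

How often such an estimate holds was counted on some computed cases of the class; for further cases it may hold less often.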